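In `c1cc(-[c:1]2nc[cH:4][n:8][n:3]2)ccn1.c1coc([C:5]#[CH:2])n1>>c1cc(-[c:1]2nc[cH:4][cH:2][c:5]2-c2ncco2)ccn1.[N:8]#[N:3]` the bonds to be made are C1-C5 and C4-C2, and the bonds to be broken are C1-N3 and N8-C4.

The step drawn here, read from left to right, is a Diels-Alder reaction of a triazine or pyridazine with an alkyne in which dinitrogen leaves in the same kinetic step. From the saddle point the path followed at this level leads down to the aromatic ring and dinitrogen and passes the bicyclic adduct's geometry without stopping at a minimum.

One reactant, `c1cc(-[c:1]2nc[cH:4][n:8][n:3]2)ccn1`, is a triazine: a six-membered ring that runs from C1 through an unlabelled nitrogen, an unlabelled carbon bearing hydrogen, C4, N8 and N3 back to C1. C1 and C4 stand opposite each other across this ring, and N3 and N8 are the adjacent pair of nitrogens between them on one side. C1 bears a pyridine ring, joined through the carbon opposite the pyridine nitrogen, and C4 bears a hydrogen. The other reactant, `[CH:2]#[C:5]c1ncco1`, is a terminal alkyne: C2 bears a hydrogen, and C5 bears an oxazole ring, joined through the oxazole carbon that lies between its oxygen and its nitrogen.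

Breaking C1-N3 and N8-C4 frees the N3-N8 unit from the ring, and it leaves as `[N:8]#[N:3]`, in which N3-N8 is a triple bond. The triple bond C5-C2 of the alkyne becomes a bond of the new ring. What is new in `[cH:4]1cn[c:1](-c2ccncc2)[c:5](-c2ncco2)[cH:2]1` is a pyridine ring made of C1, C5, C2, C4 and the unlabelled nitrogen and carbon of the former triazine: C1 now bears the pyridine substituent and stands next to C5, which bears the oxazole, while C2 and C4 each bear a hydrogen.

Electronic energies in the gas phase, barriers from the separated molecules; both levels on geometries from B3LYP-D3(BJ)/def2-SVP. The barrier of this step: 15.7 kcal/mol at B3LYP-D3(BJ)/def2-SVP; 19.1 kcal/mol at B3LYP-D3(BJ)/def2-TZVP; the move, +3.4 kcal/mol. The 296 steps of its class computed alike show +3.5 kcal/mol in the median for that change, eight of ten between +2.7 kcal/mol and +5.0 kcal/mol: this step lies inside that span. On a next step computed alike the B3LYP-D3(BJ)/def2-SVP barrier and the class's median together estimate the barrier that B3LYP-D3(BJ)/def2-TZVP would give, allowance 1.5 kcal/mol: among the steps counted the allowance covered eight of ten or more. With no median added, this step's two barriers, 15.7 kcal/mol and 19.1 kcal/mol, are 3.4 kcal/mol apart; the median puts the sum at 19.2 kcal/mol, a distance of 0.1 kcal/mol: within the allowance. The 296 steps counted do not include this step.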